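Note to self, so I can pick this up cold: `C/[CH:2]=[N+:6]1/CCC(=O)[N-:7]1.C[CH:8]=[O:4]>>C[C@@H:2]1[N:6]2CCC(=O)[N:7]2[O:4][C@H:8]1C`. On the left, C2 carries a methyl group and one hydrogen and is double-bonded to N6, which holds the formal plus charge. N7, with the formal minus charge, is bonded to N6 and to a carbonyl carbon, and two methylene groups lead from that carbonyl carbon back to N6, so N6 and N7 both sit in the ring. In the partner, C8 carries a methyl group and one hydrogen and is double-bonded to O4. On the right, C2-C8 and N7-O4 are new bonds, so two bonds form. C2-N6 drops to a single bond, and C8-O4 drops to a single bond. The step drawn here, read from left to right, is a 1,3-dipolar cycloaddition of an azomethine imine to a carbonyl group. This way round is one of two ways in which these two partners could add; calculation alone does not settle which way such partners take in an experiment.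

The saddle point is endo. It and the minima on both sides were optimised at B3LYP-D3(BJ)/def2-SVP, and each other level here is a single point on those structures. How high is the barrier at the geometry's own level, what is the reaction energy, and how far do these numbers differ from level to level? Here the level is B3LYP-D3(BJ)/def2-SVP in the gas phase, energies are told in electronic energy and a barrier is measured from the separated molecules, save where something else is named.

Own level to begin with: the calculation gives the step a barrier that comes to 22.2 kcal/mol in electronic energy above the separated molecules at B3LYP-D3(BJ)/def2-SVP in the gas phase. Its two sides are separated by a reaction energy that comes to 15.2 kcal/mol in electronic energy between the separate, relaxed molecules of the two sides at B3LYP-D3(BJ)/def2-SVP in the gas phase.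

What is the dispersion term worth here? The next level along shows a barrier that comes to 29.8 kcal/mol in electronic energy above the separated molecules at B3LYP/def2-SVP//B3LYP-D3(BJ)/def2-SVP in the gas phase. For the two sides there is a reaction energy that comes to 22.5 kcal/mol in electronic energy between the separate, relaxed molecules of the two sides at B3LYP/def2-SVP//B3LYP-D3(BJ)/def2-SVP in the gas phase. At B3LYP-D3(BJ)/def2-SVP, in electronic energy, the D3(BJ) dispersion term lowers the barrier, counted from the separated molecules, by 7.6 kcal/mol.

Now the basis set. This step carries a barrier that comes to 27.3 kcal/mol in electronic energy above the separated molecules at B3LYP-D3(BJ)/def2-TZVP//B3LYP-D3(BJ)/def2-SVP in the gas phase. The two sides stand at a reaction energy that comes to 22.1 kcal/mol in electronic energy between the separate, relaxed molecules of the two sides at B3LYP-D3(BJ)/def2-TZVP//B3LYP-D3(BJ)/def2-SVP in the gas phase. Going from B3LYP-D3(BJ)/def2-SVP to B3LYP-D3(BJ)/def2-TZVP//B3LYP-D3(BJ)/def2-SVP, in electronic energy in the gas phase, raises the barrier, counted from the separated molecules, by 5.1 kcal/mol.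

Two other functionals remain, each with its own name on the line. One assigns the step a barrier that comes to 22.9 kcal/mol in electronic energy above the separated molecules at M06-2X/6-31G(d)//B3LYP-D3(BJ)/def2-SVP in the gas phase. Beside it comes a reaction energy that comes to 7.7 kcal/mol in electronic energy between the separate, relaxed molecules of the two sides at M06-2X/6-31G(d)//B3LYP-D3(BJ)/def2-SVP in the gas phase. Going from B3LYP-D3(BJ)/def2-SVP to M06-2X/6-31G(d)//B3LYP-D3(BJ)/def2-SVP, in electronic energy in the gas phase, moves the barrier, counted from the separated molecules, by 0.7 kcal/mol: the two values count as about the same.

The remaining one assigns a barrier that comes to 19.8 kcal/mol in electronic energy above the separated molecules at PBE0-D3(BJ)/def2-SVP//B3LYP-D3(BJ)/def2-SVP in the gas phase. Its two sides are separated by a reaction energy that comes to 8.3 kcal/mol in electronic energy between the separate, relaxed molecules of the two sides at PBE0-D3(BJ)/def2-SVP//B3LYP-D3(BJ)/def2-SVP in the gas phase. Going from B3LYP-D3(BJ)/def2-SVP to PBE0-D3(BJ)/def2-SVP//B3LYP-D3(BJ)/def2-SVP, in electronic energy in the gas phase, lowers the barrier, counted from the separated molecules, by 2.4 kcal/mol. Outside that comparison, for steps of this kind the more reliable ωB97M-V/def2-TZVP puts the reaction energy about 13 kcal/mol lower than B3LYP-D3(BJ)/def2-TZVP does, which would make it about +9 kcal/mol for this step. ωB97M-V/def2-TZVP also gives this step a barrier of 25.6 kcal/mol, though there it is not clearly the better level.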